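We start with what has to go. On the board stands `CC(C)(C)[C:5]1=[C:2](C)[CH2:9][S@:3](=O)[O:7][CH2:6]1>>CC(C)(C)[C:5]([C:2](C)=[CH2:9])=[CH2:6].O=[S:3]=[O:7]`, and C9-S3 and C6-O7 are the two bonds that must break. Nothing in the drawing joins two atoms that were apart; everything else is a rearrangement among neighbours.

Let us read the ring atom by atom. C5 carries the tert-butyl group and C2 carries the methyl group, and these two atoms share the ring double bond. From C2 we pass through C9 to S3, on to O7 and C6, and back to C5. That makes a ring of six.

Now we redraw the electrons. C2-C5 drops to a single bond. C9-C2 rises to a double bond, C5-C6 rises to a double bond too, and on sulfur O7-S3 rises to a double bond. What leaves is `O=S=O`, and what stays behind is the diene `C=C(C)C(=C)C(C)(C)C`.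

So where is the fork? It has nothing to do with the list of bonds, as both paths break the same two. It lies in the shape of the transition state, endo or exo. The endo path is drawn from `CC(C)(C)[C:5]1=[C:2](C)[CH2:9][S@:3](=O)[O:7][CH2:6]1` and the exo path from `CC(C)(C)[C:5]1=[C:2](C)[CH2:9][S@@:3](=O)[O:7][CH2:6]1`, but the two drawings are simply mirror images, and either enantiomer can take either path.

Let us write down what is open. How long are C9-S3 and C6-O7 at each transition state? How high is each barrier, and how wide is the gap between them? Do the two transition states part company anywhere, and if so, in what?

We take the endo path up to its saddle point. There the reacting atoms form a ring of six atoms, and the optimised structure has C9-S3 at 2.23 Å and C6-O7 at 2.00 Å at the endo transition state. Next we walk the exo path up in the same manner. Its reacting atoms also form a ring of six atoms, and here the computed geometry has C9-S3 at 2.28 Å and C6-O7 at 2.00 Å at the exo transition state.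

Now we need heights, and with them a convention. The setting, unless another is named: electronic energy, ωB97M-V/def2-TZVP//B3LYP-D3(BJ)/def2-SVP, the gas phase, with a barrier measured from the reactant at its lowest located minimum. With both saddle points on one axis, the calculation tells us that going from the exo path to the endo path lowers the barrier in electronic energy above the reactant at its lowest located minimum at ωB97M-V/def2-TZVP//B3LYP-D3(BJ)/def2-SVP in the gas phase by 2.4 kcal/mol, from 25.6 kcal/mol to 23.2 kcal/mol. The endo path is favoured over the exo path, of the paths computed.

Where do the two structures part? Let us go back to the sulfur end of the breaking ring and look at C9-S3 again. C9-S3 at the exo transition state, 2.28 Å, is longer than that bond at the endo transition state, 2.23 Å.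

The next questions need one more definition: by bond order is meant the Wiberg bond order in the IAO basis, by charge the IAO charge, at B3LYP-D3(BJ)/def2-SVP. What about the other breaking bond, and the four atoms that these two bonds join? The two paths are about the same in the C6-O7 distance, the charge on C9, the charge on C6, the charge on O7 and the charge on S3, all at the transition state. And where does each saddle point stand along its path? The transition state is central in both paths.

That leaves the two ends of the reaction. Both paths begin at the same reactant, in either hand, and both finish at the same diene and the same small molecule. How do the two overall energy changes compare? The reaction energy in electronic energy between the separate, relaxed molecules of the two sides at ωB97M-V/def2-TZVP//B3LYP-D3(BJ)/def2-SVP in the gas phase on the exo path, 7.2 kcal/mol, and that on the endo path, 7.1 kcal/mol, are about the same. The small gap between them can only come from the conformers computed.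

One more line for the board: what do the energies that belong to the geometry optimisation itself give for the pair of barriers? The barrier in electronic energy above the reactant at its lowest located minimum at B3LYP-D3(BJ)/def2-SVP in the gas phase on the exo path, 20.8 kcal/mol, is higher than that on the endo path, 18.7 kcal/mol.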